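Ahead of any number on a step like this, I look at what hangs on each reacting atom. The step as drawn is `c1csc([C:7]#[N+:8][O-:1])c1.C/[CH:9]=[CH:3]/C(F)(F)F>>C[C@@H:9]1[O:1][N:8]=[C:7](c2cccs2)[C@H:3]1C(F)(F)F`. The step drawn here, read from left to right, is a 1,3-dipolar cycloaddition of a nitrile oxide to an alkene.

In `[O-:1][N+:8]#[C:7]c1cccs1`, C7 carries the thiophene ring through the ring carbon next to sulfur. C7 is triple-bonded to N8, and N8 carries O1. The drawing puts a plus charge on N8 and a minus charge on O1. In `C/[CH:9]=[CH:3]/C(F)(F)F`, C3 and C9 are the two ends of a trans double bond. C3 carries the trifluoromethyl group, C9 carries a methyl group, and each of these two carbons also has one hydrogen.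

Now the changes that the drawing demands. C7-C3 forms, joining the carbon with the thiophene ring to the carbon with the trifluoromethyl group. O1-C9 forms, joining the oxygen to the carbon with the methyl group. C3-C9 drops to a single bond, and C7-N8 drops to a double bond.

Going round the new ring in `C[C@@H:9]1[O:1][N:8]=[C:7](c2cccs2)[C@H:3]1C(F)(F)F` gives C9, O1, N8, C7, C3 and back to C9. That ring has five atoms. The thiophene ring now sits on C7, the trifluoromethyl group on C3 and the methyl group on C9. The charges on N8 and O1 are gone from the drawing, and C3 and C9 are drawn as stereocentres with a fixed configuration.

That is what the drawing offers, and from here I follow the path. For the energies, the level is B3LYP-D3(BJ)/def2-SVP in the gas phase, the energies are given in electronic energy and a barrier is counted from the complex of the two partners, unless something else is named. For the bonds, by bond order is meant the Wiberg bond order in the IAO basis, by charge the IAO charge. The path runs in one stage.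

Watch the two gaps, C7-C3 and O1-C9, on the climb. In the calculation, 25% of the way along the stretch of the path in which the bonds change, the electronic energy at B3LYP-D3(BJ)/def2-SVP in the gas phase lies 14.7 kcal/mol above the complex of the two partners; C7-C3 measures 2.38 Å (bond order 0.16), O1-C9 measures 2.31 Å (0.16).

Where does the transition state lie? The transition state comes at 36% of the stretch of the path in which the bonds change.

Is it early or late? Early or late is judged here by the bond orders: on average the two forming bonds have come 28% of their way at the transition state (early under 40%, late over 60%), which makes it early; the place on the way, in per cent of the stretch, is a second measure.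

How high is the climb to it? The calculation finds a 15.7 kcal/mol barrier at B3LYP-D3(BJ)/def2-SVP in the gas phase, in electronic energy, above the complex of the two partners, with a 17.7 kcal/mol barrier at ωB97M-V/def2-TZVP//B3LYP-D3(BJ)/def2-SVP in the gas phase, in electronic energy, above the complex of the two partners beside it.

On the other side of the saddle point, look again at C7-C3 and O1-C9. 74% of the way along the stretch of the path in which the bonds change, the electronic energy at B3LYP-D3(BJ)/def2-SVP in the gas phase lies 1.6 kcal/mol below the complex of the two partners; C7-C3 measures 1.83 Å (bond order 0.77), O1-C9 measures 1.83 Å (0.66). The point at 74% of that stretch is not the path's end: its energy stands 35.1 kcal/mol above the minimum at the product end of the path. The step carries a reaction energy of -36.7 kcal/mol at B3LYP-D3(BJ)/def2-SVP in the gas phase, in electronic energy, between the minima at the two ends of the path. This step's reaction energy is better taken from ωB97M-V/def2-TZVP, which on the same geometries gives -45.3 kcal/mol.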